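A: Take the groups on the reacting atoms in `COc1cccc[c:9]1[C:1](=O)[N:5]=[N+:4]=[N-:2]>>COc1cccc[c:9]1[N:5]=[C:1]=O.[N:4]#[N:2]`: C1 is a carbonyl carbon, bonded to its oxygen, to the ring carbon C9 and to N5, the inner nitrogen of the azide.

B: And what stands next to C9?

A: It has two ring neighbours, a carbon bearing hydrogen and the carbon that carries the methoxy group. The methoxy group is therefore ortho to the acyl azide, and its oxygen is unlabelled.

B: Read me the azide from C1 outward.

A: The chain runs N5, N4, N2, drawn with two double bonds, a formal plus on N4 and a formal minus on N2.

B: What stands on the right-hand side?

A: Two molecules, the aryl isocyanate and dinitrogen, neither with a formal charge. In the isocyanate the ring is bonded through C9 to N5, and C1 has only two neighbours left, N5 and the oxygen.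

B: Then which bonds have to go?

A: C9-C1 breaks and C9-N5 forms, so the ring carbon changes its partner from C1 to N5. N5-N4 breaks too, which leaves N4 and N2 as dinitrogen. Two bonds break and one forms.

B: And N5 itself?

A: It has two neighbours on each side as drawn, C1 and N4 on the left, C1 and C9 on the right.

B: What happens to the bonds that survive?

A: C1-N5 rises to a double bond, and N4-N2 rises to a triple bond. The carbon-oxygen double bond is drawn on both sides, and the six-membered ring keeps its methoxy group.

B: How high is the barrier for all of that?

A: No structure was relaxed in a solvent: each number there rests on single points at the gas-phase geometries and is set against the gas phase; energies are electronic, at B3LYP-D3(BJ)/def2-SVP, the barrier counted from the minimum at the reactant end of the path; 0.5 kcal/mol or less counts as about the same. The calculation gives this step a barrier of 36.2 kcal/mol in the gas phase.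

B: With the conductor-like model, acetonitrile lowers the barrier by 2.1 kcal/mol; toluene lowers it by 1.1 kcal/mol.

A: With SMD, acetonitrile lowers the barrier by 1.8 kcal/mol; toluene lowers it by 0.7 kcal/mol.

B: Which of the two continuum models is used, the conductor-like one or SMD, moves the barrier by no more than 0.5 kcal/mol for either solvent.

A: By charge is meant the IAO charge.

B: The labelled atoms as drawn are the carbonyl carbon C1, the ring carbon C9 and the azide nitrogens N5, N4 and N2, and at them C9-N5 forms, C9-C1 and N5-N4 break, C1-N5 rises to a double bond and N4-N2 rises to a triple bond.

A: The labelled atoms bear 0.41 e less charge, whatever its sign, at the transition state than at the reactant end of the path. Take 100 steps computed alike whose labelled atoms bear over 0.10 e less charge, signs aside, at the transition state: acetonitrile in the conductor-like model lowers the barrier in 31 of them, leaves it about the same in 35 and raises it in 34; this step is among the 31 with the lower barrier; in SMD acetonitrile lowers this step's barrier. B3LYP-D3(BJ)/def2-SVP puts this step's gas-phase barrier too high: on the same geometries ωB97M-V/def2-TZVP gives 27.3 kcal/mol.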